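`O=[C:4]=[CH:1]Cl.CC(C)[C:7](C)=[C:6]=O`

What happens to this reaction when the chloro group on C1 is replaced by a methoxy group?

Let us begin with what stays the same. One partner is `C[C:7](=[C:6]=O)C(C)C` in both reactions, with a methyl group and an isopropyl group on C7 and a carbonyl oxygen on C6. The other partner in both has C1 doubly bonded to C4, C4 carrying its own oxygen and C1 carrying one hydrogen. Two new bonds form in both reactions, C1-C6 and C4-C7, while C1-C4 and C7-C6 each drop to a single bond. The product in each case is a ring of four carbon atoms bearing two carbonyl groups.

Now for what differs. The chloro member starts from `O=[C:4]=[CH:1]Cl`, and the methoxy member starts from `CO[CH:1]=[C:4]=O`. The group that varies stands directly on C1, an atom that gains a bond in the reaction. So there are several things to ask. How high is the barrier in each member? Which of the two new bonds has come further at each transition state? How evenly do the bonds change? And where does each reaction end?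

Take the barrier to begin with. Energies are given in electronic energy at ωB97M-V/def2-TZVP//B3LYP-D3(BJ)/def2-SVP in the gas phase, unless something else is named, and a barrier is counted from the separated molecules. On that footing, from the methoxy member to the chloro member the barrier in electronic energy above the separated molecules at ωB97M-V/def2-TZVP//B3LYP-D3(BJ)/def2-SVP in the gas phase goes up by 6.4 kcal/mol, from 18.2 kcal/mol to 24.6 kcal/mol.

Next, look at the two transition states. Here, by bond order is meant the Wiberg bond order in the IAO basis, at B3LYP-D3(BJ)/def2-SVP. Where on the path does each one stand? In the calculation, the transition state is early in both members.

The varied group stands on C1. The bond to ask about next is C1-C6, and then its partner C4-C7. Taking the methoxy member, at the transition state of the methoxy member, C1-C6 is further along than C4-C7. Turning to the other member, C1-C6 is further along than C4-C7 at the transition state of the chloro member. Bond by bond, the two members are about the same in the mean share of their change in bond order that the two forming bonds have made, the share of its change in bond order that C1-C6 has made and the share of its change in bond order that C4-C7 has made, all at the transition state.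

How evenly do the two new bonds form? The two structures show a synchronicity of 0.20 at the transition state of the methoxy member and a synchronicity of 0.25 at the transition state of the chloro member.

Now follow each reaction down to its ring product. For the whole step, the reaction energy in electronic energy between the separate, relaxed molecules of the two sides at ωB97M-V/def2-TZVP//B3LYP-D3(BJ)/def2-SVP in the gas phase for the methoxy member, -37.1 kcal/mol, is lower than that for the chloro member, -34.7 kcal/mol.

For a last look at the two barriers, the barrier in electronic energy above the separated molecules at B3LYP-D3(BJ)/def2-SVP in the gas phase for the chloro member, 18.3 kcal/mol, is higher than that for the methoxy member, 12.9 kcal/mol.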